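Let us take this case in the order in which a forecaster met it. What could the forecaster see? Only the drawn structures, the list of bonds that change, and the question asked. No energy, no distance, no charge from any calculation was in view.

Look at the reactant yourself, `C[C@@H]1[N+:5](C)([CH3:8])[CH-:3]1`. It is a three-membered ring. N5 sits in that ring, bears a formal positive charge and holds two methyl groups, one of which is C8. Its ring neighbour C3 bears a formal negative charge. The product is `C[C@@H]1[N:5](C)[C@@H:3]1[CH3:8]`, a three-membered ring without formal charges. Between the two pictures C8-N5 breaks and C3-C8 forms. The reacting atoms C3, N5 and C8 make a ring of three atoms at the saddle point.

How did the reasoning toward a barrier go? The forecaster reasoned that the methyl carbon would have to sit in a bridge, bound partly to the nitrogen and partly to the carbanion. It reasoned that a saturated methyl carbon should have no orbital to support such a bridge. The forecaster argued that the group would therefore need to stretch away from nitrogen before any bonding to carbon could pay back. The forecaster thought that the short distance between the two ring atoms should help the geometry, but that the electronic cost would remain. The forecaster concluded that the barrier should not be cheap.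

And the geometry? The forecaster expected both partial bonds to be long and alike in length. It reasoned that the breaking bond should be the shorter of the two, because bonds from carbon to nitrogen were thought to be intrinsically shorter and because the carbanion was thought to be a diffuse partner. The forecaster pictured a roughly symmetric bridge, so the transition state was expected to be central.

Now to the calculation, geometry first. In the reactant the calculation gives C8-N5 measuring 1.46 Å in the reactant as the data set optimised it. For the saddle point it gives 1.75 Å for C8-N5 and 1.95 Å for C3-C8 at the transition state. In the product it gives C3-C8 measuring 1.50 Å in the product as the data set optimised it.

What do the bond orders say about the bridge? A word on terms: by bond order is meant the Wiberg bond order in the IAO basis, by charge the IAO charge, at B3LYP-D3(BJ)/def2-SVP on the data set's geometries. The calculation gives a C8-N5 bond order of 0.55 at the transition state and a C3-C8 bond order of 0.46. On the share of change in each: C8-N5 stands at 45% of its change in bond order, and C3-C8 stands at 44% of its change in bond order. The charges can be set side by side as well. The calculation gives C3 with a charge of -0.50 e in the reactant as the data set optimised it and N5 with a charge of 0.04 e. At the saddle point it gives C3 with a charge of -0.32 e at the transition state and N5 with a charge of -0.17 e.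

How high does the saddle point stand? A convention comes before any energy: what follows is electronic energy with zero-point energy at ωB97X-D3/def2-TZVP in the gas phase wherever nothing else is named, with each barrier counted from the reactant as the data set optimised it. The saddle point and the energies at ωB97X-D3/def2-TZVP come from the data set of Grambow, Pattanaik and Green, which checked that the motion of the imaginary mode fits the bonds that change and reports no path followed down from the saddle point; ours, on the data set's geometries, are the bond orders, the charges and any energy named at B3LYP-D3(BJ)/def2-SVP. The data set lists this step in the opposite direction: the side told here as the reactant is the one that it lists as the product, and the barrier told here is counted from the data set's own energies of the saddle point and of that side. The calculation gives a barrier in electronic energy with zero-point energy at ωB97X-D3/def2-TZVP in the gas phase (above the reactant as the data set optimised it) that comes to 50.5 kcal/mol. For the step as a whole it gives a -57.1 kcal/mol reaction energy in electronic energy with zero-point energy at ωB97X-D3/def2-TZVP in the gas phase (between the two sides as the data set optimised them). For the way back it gives a reverse barrier of 107.5 kcal/mol in electronic energy with zero-point energy at ωB97X-D3/def2-TZVP in the gas phase (above the product as the data set optimised it).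

Now you can go through the items one at a time. On the breaking bond: the blind forecast of 1.95 Å for C8-N5 at the transition state was 0.20 Å too long. On the forming bond: the forecast of 2.05 Å for C3-C8 was 0.10 Å too long, which counts as a hit. On the position of the transition state: the blind forecast that the transition state would be central holds: this is a central transition state. On the barrier: the blind forecast of 27.0 kcal/mol for the barrier in electronic energy with zero-point energy at ωB97X-D3/def2-TZVP in the gas phase (above the reactant as the data set optimised it) was 23.5 kcal/mol too low.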